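`[N-:8]=[N+:4]=[O:7].C=CCN1C(=O)[CH:3]=[CH:9]C1=O`

The two alkene carbons C3 and C9 of the maleimide ring each carry one hydrogen and each stand next to a carbonyl carbon, and the two carbonyl groups are joined through the ring nitrogen, which bears the allyl group. The other partner is nitrous oxide, a chain of three atoms with O7 at one end, N4 in the centre with a formal positive charge, and N8 at the other end with a formal negative charge. The step is drawn as `[N-:8]=[N+:4]=[O:7].C=CCN1C(=O)[CH:3]=[CH:9]C1=O>>C=CCN1C(=O)[C@H:3]2[O:7][N:4]=[N:8][C@H:9]2C1=O`. O7-C3 and N8-C9 are the two new bonds, so each end of the chain finds one alkene carbon. C3-C9 drops to a single bond, and O7-N4 drops to a single bond. N8-N4 is drawn as a double bond on both sides of the arrow. The central atom N4 takes on no new neighbour. Both formal charges are absent from the product, where O7 has two single bonds, to N4 and to C3. The drawn product carries a new five-membered ring of C3, O7, N4, N8 and C9, fused to the imide ring through the shared atoms C3 and C9. Both C3 and C9 keep their hydrogens and their carbonyl neighbours, and each is now a stereocentre, with four different groups around it. The allyl group carries no label: its terminal double bond is drawn unchanged in the product and stands outside the reaction. The two carbonyl groups and the ring nitrogen are likewise the same on both sides of the arrow. At the saddle point the reacting atoms form a ring of five atoms.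

Each number in a solvent rests on single points at the gas-phase geometries, in electronic energy at B3LYP-D3(BJ)/def2-SVP, and is set against the gas phase; the barrier is counted from the complex of the two partners; up to 0.5 kcal/mol counts as about the same. The calculation gives the step a barrier of 29.1 kcal/mol in the gas phase. For acetonitrile, the conductor-like model lowers the barrier by 0.6 kcal/mol; SMD lowers it by 0.9 kcal/mol. For toluene, the conductor-like model lowers the barrier by 0.3 kcal/mol; SMD lowers it by 0.2 kcal/mol: both count as about the same as in the gas phase. In the conductor-like model the barrier comes out about the same in acetonitrile and in toluene: 0.3 kcal/mol apart. Charges are IAO charges. The labelled atoms are the alkene carbons C3 and C9 of the maleimide ring and the three chain atoms O7, N4 and N8 of nitrous oxide; at them O7-C3 and N8-C9 form, O7-N4 drops to a single bond and C3-C9 drops to a single bond. Signs aside, the labelled atoms bear 0.28 e less charge at the transition state than at the reactant end of the path. Of every 100 steps computed alike whose labelled atoms bear over 0.10 e less charge, signs aside, at the transition state, acetonitrile in the conductor-like model lowers the barrier in 31, leaves it about the same in 36 and raises it in 33: this step is one of the 31 with the lower barrier; in SMD acetonitrile lowers this step's barrier.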